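In `C[C@H](c1ccc(Cl)cc1)[CH:6]=[O+:5][BH3-:1]>>C[C@H](c1ccc(Cl)cc1)[CH2:6][O:5][BH2:1]`, H1-C6 forms and B1-H1 breaks: the hydrogen H1 shifts from boron to carbon, and C6-O5 drops to a single bond. The reactant is a neutral molecule with two formal charges, an aldehyde whose oxygen O5 is bound to a boron atom, B1, that carries three hydrogens, H1 among them. B1 bears the formal negative charge and O5 the formal positive charge, and O5 is drawn with a double bond to C6. In this reactant H1 stands three bonds from C6, along the chain through B1 and O5. C6 carries one hydrogen and one carbon substituent, a stereogenic carbon. That neighbouring carbon bears a methyl group, a hydrogen and a phenyl ring with a chlorine atom para to the point of attachment. The product carries no formal charges: C6 is now a methylene carbon, holding the former H1 beside its original hydrogen, and B1, bound to O5, now bears two hydrogens.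

For this reaction's class there is a card (a summary in numbers, counted over reactions of one class), made from 37 reactions that we computed ourselves; as drawn, each is a hydride shift from boron to carbon in the Lewis adduct of a borane and a carbonyl compound; these reactions all start from the adduct of an aldehyde whose formyl group stands on a saturated carbon, and borane or dimethylborane, and have their barrier counted from that adduct, not from the free reactants. A barrier counts from the minimum at the reactant end of the path; all energies are electronic, at ωB97M-V/def2-TZVP//B3LYP-D3(BJ)/def2-SVP in the gas phase. On the card the middle eight tenths of the barriers run from 11.0 kcal/mol to 14.1 kcal/mol, around a median of 13.3 kcal/mol. On its own members, one left out at a time, the card's estimate errs by 0.9 kcal/mol on the mean and stays within two kcal/mol for 86% of them. Without this reaction in the count the card's median, its estimate, is 13.3 kcal/mol. This reaction's barrier from the calculation itself is 13.5 kcal/mol. Of the card's barriers eight in ten fill a range, and this one lies inside it. At 0.2 kcal/mol too low, the estimate's miss is smaller than the card's mean error of 0.9 kcal/mol. At the saddle point, H1-C6 measures 1.94 Å to 2.12 Å in eight of ten of the card's reactions, 2.07 Å by the card's estimate and 2.09 Å in the calculation; B1-H1 measures 1.24 Å to 1.26 Å in eight of ten of the card's reactions, 1.24 Å by the card's estimate and 1.24 Å in the calculation.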